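`O=[C:1]1[C@@H:2]2[CH:9]=[C:5](c3ccccc3)[C@H:11]([O:4]1)[CH:10]=[C:8]2C(F)F>>O=[C:1]=[O:4].FC(F)[c:8]1[cH:2][cH:9][c:5](-c2ccccc2)[cH:11][cH:10]1`

`O=[C:1]1[C@H:2]2[CH:9]=[C:5](C(F)(F)F)[C@@H:11]([O:4]1)[CH:10]=[C:8]2C(F)F>>O=[C:1]=[O:4].FC(F)[c:8]1[cH:2][cH:9][c:5](C(F)(F)F)[cH:11][cH:10]1`

Taken from left to right as drawn, each of the two reactions is a retro-Diels-Alder loss of carbon dioxide from the bicyclic adduct of a 2-pyrone and an alkyne.

In both the phenyl member and the trifluoromethyl member, the left-hand side is one bicyclic adduct, and the right-hand side holds two molecules: carbon dioxide and a benzene ring with a difluoromethyl group on C8. The adduct has two bridgehead carbons, C2 and C11, joined by three bridges: C1 with O4, a cyclic ester with its carbonyl oxygen on C1; C9 with C5; and C8 with C10. C1 is bonded to C2, and O4 to C11. Two bonds break, the same two in both members: C2-C1 and C11-O4. O4-C1 rises to a double bond, which gives C1 two double bonds to oxygen. The carbons C2, C9, C5, C11, C10 and C8 make up the labelled benzene ring of the right-hand side. In that ring, C2-C9, C2-C8, C5-C11 and C11-C10, drawn as single bonds on the left-hand side, gain double-bond character. C9-C5 and C8-C10, drawn as double bonds on the left-hand side, become ring bonds of the benzene ring.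

The one group that is changed stands on C5: a phenyl group in the phenyl member, a trifluoromethyl group in the trifluoromethyl member. On the left-hand side, C5 is bonded to the bridgehead C11, so the group sits next to an atom of a breaking bond; C9 lies between C5 and C2, which puts the group further off from the other breaking bond. On the right-hand side, the group stands on the labelled ring para to the difluoromethyl group.

Lower means more negative or less positive, and a lower member is named only where the two differ by more than 1.0 kcal/mol; in the solvent model no structure is relaxed again: reactants and products stand as optimised in the gas phase; for both members the reaction energy is taken between the separate, relaxed molecules of the two sides, right-hand side less left-hand side; the level B3LYP-D3(BJ)/def2-SVP and electronic energy are common to the four reaction energies. The phenyl member has a reaction energy of -46.2 kcal/mol in the gas phase, the trifluoromethyl member one of -47.8 kcal/mol; the trifluoromethyl member's reaction energy is the lower of the two, by 1.6 kcal/mol. In a conductor-like polarizable continuum model of toluene the reaction energy of the phenyl member is -44.6 kcal/mol and that of the trifluoromethyl member -45.9 kcal/mol; the two differ by 1.3 kcal/mol, with the trifluoromethyl member the lower. Run the trifluoromethyl member's reaction forwards and the phenyl member's backwards, on paper: the energy of that exchange is the trifluoromethyl member's reaction energy less the phenyl member's. Putting the conductor-like model of toluene in place of the gas phase shifts the phenyl member's reaction energy by +1.6 kcal/mol and the trifluoromethyl member's by +1.9 kcal/mol; that takes the difference from -1.6 kcal/mol to -1.3 kcal/mol: a change of 0.3 kcal/mol. In this class, where 329 pairs of 247 reactions are counted, the median shift of a reaction energy is 1.6 kcal/mol in size, the median change of a difference 0.1 kcal/mol; eight in ten differences change by 0.3 kcal/mol or less; a lower member can be named in the gas phase in 250 pairs: in the conductor-like model of toluene the same member is lower in 242, the other in none, and the call is too close in 8; this pair is one of the pairs counted for the class. In the case of one more pair from this class, the difference in the conductor-like model of toluene can be put equal to the one in the gas phase, a rule that is off by 0.3 kcal/mol or less eight times out of ten; the lower member stays the lower in 242 of 250 pairs that can be ranked; a difference changes by 0.1 kcal/mol in the median, a reaction energy on its own shifts by 1.6 kcal/mol: at least twice as much; whether the continuum model is right in itself, these counts do not say. Carried over unchanged, this pair's difference would be off by 0.3 kcal/mol, within the 0.3 kcal/mol allowed; in the gas phase as in the conductor-like model of toluene, the lower reaction energy belongs to the trifluoromethyl member.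

How often such an estimate holds was counted on some computed cases of the class; for further cases it may hold less often.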